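`Clc1ccccc1/[CH:3]=[S+:2]/[O-:1].CS[CH:9]=[CH2:5]`

Start with what sits on the reacting atoms. On the left, C3 carries a hydrogen and an ortho-chlorophenyl ring and is bonded to S2, which carries O1; S2 is drawn with a positive charge and O1 with a negative one. On the right, C9 carries a methylthio group and is double-bonded to C5, a bare methylene end. The reaction as drawn is `Clc1ccccc1/[CH:3]=[S+:2]/[O-:1].CS[CH:9]=[CH2:5]>>CS[C@H:9]1[C@H:3](c2ccccc2Cl)[S:2][O:1][CH2:5]1`.

The step drawn here, read from left to right, is a 1,3-dipolar cycloaddition of a sulfine (a thiocarbonyl oxide) to an alkene.

C3-C9 and O1-C5 are the two new bonds, while C3-S2 and C9-C5 each drop to a single bond. A ring of five atoms closes through C3, S2, O1, C5 and C9.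

The forecaster reasoned that the methylthio group would make C5 the electron-rich end and let C9 bear positive charge. It reasoned that C3 would be electron-poor next to the charged sulfur. The forecaster concluded that joining C3 to C9 and O1 to C5 would be a mismatch of those polarities, and it expected the barrier to pay for that. The forecaster reasoned that trading two pi bonds for two sigma bonds should release plenty of energy. It expected that gain to be trimmed because a weak carbon-sulfur pi bond would be spent and the product would hold a weak sulfur-oxygen single bond in its ring, but the first of those reasons is mistaken, since spending a weaker bond makes the gain larger.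

Now the climb itself. Energies are given in electronic energy at ωB97M-V/def2-TZVP//B3LYP-D3(BJ)/def2-SVP in the gas phase, unless something else is named, and a barrier is counted from the separated molecules. The transition state computed for this step is the exo one. The calculation finds a 20.7 kcal/mol barrier in electronic energy above the separated molecules at ωB97M-V/def2-TZVP//B3LYP-D3(BJ)/def2-SVP in the gas phase. The blind forecast of 18.0 kcal/mol for the barrier in electronic energy above the separated molecules at ωB97M-V/def2-TZVP//B3LYP-D3(BJ)/def2-SVP in the gas phase was 2.7 kcal/mol too low.

Zero-point energy comes next, with a 22.4 kcal/mol barrier in electronic energy with zero-point energy above the separated molecules at ωB97M-V/def2-TZVP//B3LYP-D3(BJ)/def2-SVP in the gas phase. Enthalpy brings a 21.7 kcal/mol barrier in enthalpy above the separated molecules at ωB97M-V/def2-TZVP//B3LYP-D3(BJ)/def2-SVP in the gas phase. Free energy brings a 35.6 kcal/mol barrier in free energy (harmonic, 1 atm) above the separated molecules at ωB97M-V/def2-TZVP//B3LYP-D3(BJ)/def2-SVP in the gas phase. The treatment of low modes after Grimme gives each vibration an entropy between that of a harmonic oscillator and that of a free rotor, the softer the vibration the closer to the rotor, while zero-point energy and enthalpy stay harmonic. That treatment leads to a 36.5 kcal/mol barrier in free energy (low modes after Grimme, 1 atm) above the separated molecules at ωB97M-V/def2-TZVP//B3LYP-D3(BJ)/def2-SVP in the gas phase. Changing the standard state gives a 33.7 kcal/mol barrier in free energy (harmonic, 1 M) above the separated molecules at ωB97M-V/def2-TZVP//B3LYP-D3(BJ)/def2-SVP in the gas phase. With the low modes treated, the same change gives a 34.6 kcal/mol barrier in free energy (low modes after Grimme, 1 M) above the separated molecules at ωB97M-V/def2-TZVP//B3LYP-D3(BJ)/def2-SVP in the gas phase.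

Now the level of theory. On the geometries optimised at B3LYP-D3(BJ)/def2-SVP, the saddle point's and those of the minima on both sides, the barrier in electronic energy above the separated molecules in the gas phase comes to 9.2 kcal/mol at B3LYP-D3(BJ)/def2-SVP, 18.4 kcal/mol at B3LYP-D3(BJ)/def2-TZVP, 12.6 kcal/mol at M06-2X/6-31G(d), 17.4 kcal/mol at PBE0-D3(BJ)/def2-TZVP and 20.7 kcal/mol at ωB97M-V/def2-TZVP. Set against the level of the geometries, in electronic energy in the gas phase, the change from B3LYP-D3(BJ)/def2-SVP to B3LYP-D3(BJ)/def2-TZVP//B3LYP-D3(BJ)/def2-SVP raises the barrier, counted from the separated molecules, by 9.2 kcal/mol. Likewise, in electronic energy in the gas phase, the change from B3LYP-D3(BJ)/def2-SVP to PBE0-D3(BJ)/def2-TZVP//B3LYP-D3(BJ)/def2-SVP raises the barrier, counted from the separated molecules, by 8.2 kcal/mol. Also, in electronic energy in the gas phase, the change from B3LYP-D3(BJ)/def2-SVP to M06-2X/6-31G(d)//B3LYP-D3(BJ)/def2-SVP raises the barrier, counted from the separated molecules, by 3.4 kcal/mol.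

Solvent comes last. Going from the gas phase to a conductor-like polarizable continuum model of acetonitrile at B3LYP-D3(BJ)/def2-SVP, in electronic energy, raises the barrier, counted from the separated molecules, by 3.0 kcal/mol. In the other model of the same solvent, going from the gas phase to the SMD (solvation model based on density) continuum model of acetonitrile at B3LYP-D3(BJ)/def2-SVP, in electronic energy, raises the barrier, counted from the separated molecules, by 2.4 kcal/mol. Turning to the second solvent, going from the gas phase to a conductor-like polarizable continuum model of toluene at B3LYP-D3(BJ)/def2-SVP, in electronic energy, raises the barrier, counted from the separated molecules, by 1.6 kcal/mol. In its other model, going from the gas phase to the SMD (solvation model based on density) continuum model of toluene at B3LYP-D3(BJ)/def2-SVP, in electronic energy, raises the barrier, counted from the separated molecules, by 1.5 kcal/mol.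

Where does the step lead? The path closes with a reaction energy in electronic energy between the minima at the two ends of the path at ωB97M-V/def2-TZVP//B3LYP-D3(BJ)/def2-SVP in the gas phase that comes to -26.6 kcal/mol. The geometry's own level has a reaction energy in electronic energy between the minima at the two ends of the path at B3LYP-D3(BJ)/def2-SVP in the gas phase that comes to -28.6 kcal/mol. The last figure is a reaction energy in electronic energy between the separate, relaxed molecules of the two sides at ωB97M-V/def2-TZVP//B3LYP-D3(BJ)/def2-SVP in the gas phase that comes to -36.0 kcal/mol. The blind forecast of -24.0 kcal/mol for the reaction energy in electronic energy between the separate, relaxed molecules of the two sides at ωB97M-V/def2-TZVP//B3LYP-D3(BJ)/def2-SVP in the gas phase was 12.0 kcal/mol too high.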